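In `C[N-:9][N+:6]#[C:8]C(F)(F)F.CCC(=O)/[CH:3]=[CH:1]\C>>CCC(=O)[C@H:3]1[C:8](C(F)(F)F)=[N:6][N:9](C)[C@H:1]1C`, a trifluoromethyl group sits on C8, a methyl group sits on N9, a ketone carbonyl group sits on C3 and a methyl group sits on C1. As drawn, N9 carries a formal negative charge and N6 a formal positive one. The step drawn here, read from left to right, is a 1,3-dipolar cycloaddition of a nitrile imine to an alkene. Partner A is `C[N-:9][N+:6]#[C:8]C(F)(F)F`, which bears N6, C8 and N9, and partner B is `C/[CH:1]=[CH:3]\C(=O)CC`, which bears C1 and C3. Two bonds form, C8-C3 and N9-C1, and the product is a five-membered ring made up of C1, C3, C8, N6 and N9. C3-C1 drops to a single bond. C8-N6 is drawn as a triple bond on the left and as a double bond on the right.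

The forecaster reasoned that C8 would be the better nucleophile of partner A and, mistakenly, that C3 would be the better acceptor of partner B; in this enone the better acceptor is the β carbon, C1. It concluded that C8-C3 should form ahead of N9-C1. The forecaster expected C8-C3 to be the shorter distance at the transition state and N9-C1 the longer one. The forecaster judged that the trifluoromethyl group and the carbonyl group would deactivate the two partners toward each other, and that this would push the barrier up.

What does the transition state look like? The reacting atoms form a ring of five atoms there, and the carbonyl group on C3 is s-cis: its oxygen lies on the same side of its bond to C3 as the double bond C3-C1. The optimised saddle point shows 2.43 Å for C8-C3 and 2.31 Å for N9-C1 at the transition state. The forecast of 2.22 Å for C8-C3 came out 0.21 Å too short. At the nitrogen end, the forecast of 2.42 Å for N9-C1 came out 0.11 Å too long, which counts as a hit. The bond orders are of Wiberg's kind, in the IAO basis and the charges are IAO charges, at B3LYP-D3(BJ)/def2-SVP. How far has each bond come at that point? The two new bonds stand at a bond order of 0.21 for C8-C3 at the transition state and a bond order of 0.23 for N9-C1. Bonds already present in the partners carry a bond order of 2.02 for C8-N6, a bond order of 1.58 for C3-C1 and a bond order of 1.52 for N9-N6. C8-C3 has covered 21% of the way to its product bond order, and N9-C1 has covered 24% of the way to its product bond order. The blind forecast that C8-C3 would be further along than N9-C1 at the transition state does not hold: at the transition state, N9-C1 and C8-C3 are about equally far along. The transition state is early, and along the path the bonds change in one stage. Which partner gives up charge on the way to the saddle point? In the calculation, partner A has given up 0.03 e of charge at the transition state, and partner B has taken up 0.03 e of charge at the transition state.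

How high is the climb to this structure? The level is ωB97M-V/def2-TZVP//B3LYP-D3(BJ)/def2-SVP in the gas phase, the energies are given in electronic energy with zero-point energy and a barrier is counted from the complex of the two partners, unless something else is named. The calculation gives a barrier that comes to 9.4 kcal/mol in electronic energy with zero-point energy above the complex of the two partners at ωB97M-V/def2-TZVP//B3LYP-D3(BJ)/def2-SVP in the gas phase. The blind forecast of 15.5 kcal/mol for the barrier in electronic energy with zero-point energy above the complex of the two partners at ωB97M-V/def2-TZVP//B3LYP-D3(BJ)/def2-SVP in the gas phase came out 6.1 kcal/mol too high. What does it cost to bend each partner into shape? The electronic distortion energy of partner A at B3LYP-D3(BJ)/def2-SVP in the gas phase, 10.7 kcal/mol, is larger than that of partner B, 3.9 kcal/mol. Set against this cost stands an electronic interaction energy of -15.4 kcal/mol between the two distorted partners at the transition state at B3LYP-D3(BJ)/def2-SVP in the gas phase. The path closes with a -63.5 kcal/mol reaction energy in electronic energy with zero-point energy between the minima at the two ends of the path at ωB97M-V/def2-TZVP//B3LYP-D3(BJ)/def2-SVP in the gas phase.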